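The bonds to make and break can be read straight off `c1coc(N2[CH2:8][CH:3]=[CH:5][CH2:1]2)c1>>c1coc(-n2[cH:8][cH:3][cH:5][cH:1]2)c1.[H][H]`: H8-C8 breaks, C1-H1 breaks, and H8-H1 forms. Two bonds to hydrogen are lost, one bond between two hydrogens is made, and no other reagent stands on either side of the arrow. Read as a synthetic chemist reads it, this is a dehydrogenation with no oxidant on the page: H8 and H1 have to meet and leave as one molecule. The starting material is a five-membered ring of four carbons and one nitrogen, and that nitrogen carries a furan ring through the furan's carbon next to oxygen. C8 and C1 are the two ring carbons bonded to the nitrogen, and each bears two hydrogens: H8 is one of the pair on C8 and H1 is one of the pair on C1. C3 and C5 are the remaining two ring carbons, joined to each other by the one double bond of that ring, with C3 bonded to C8 and C5 bonded to C1. The two hydrogens that leave start on different carbons, with the ring nitrogen on one side between those carbons and C3 and C5 on the other. Take H8 and H1 away and C8 and C1 each keep one hydrogen and have one bond open. The ring settles that by moving its double bond: C8-C3 rises to a double bond, C5-C1 rises to a double bond, and C3-C5 drops to a single bond. What comes out is a pyrrole ring with the furan ring still on its nitrogen, plus a molecule of hydrogen. The links from the nitrogen to C8, to C1 and to the furan ring are single as drawn on both sides. All of these changes belong to one step, and the question is how high its saddle point stands.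

Energies are electronic, at B3LYP-D3(BJ)/def2-SVP; the barrier is counted from the minimum at the reactant end of the path; each number in a solvent rests on single points at the gas-phase geometries and is set against the gas phase; 0.5 kcal/mol or less counts as about the same. The calculation gives the step a barrier of 52.8 kcal/mol in the gas phase. In the conductor-like model acetonitrile lowers the barrier by 0.4 kcal/mol and toluene lowers it by 0.2 kcal/mol: both count as about the same as in the gas phase. In SMD acetonitrile leaves the barrier unchanged to the tenth of a kcal/mol and toluene raises it by 0.3 kcal/mol: both count as about the same as in the gas phase. The conductor-like model and SMD lie within 0.5 kcal/mol of each other in the barrier, for each solvent. Charges are IAO charges. The named atoms are the ring carbons C1, C3, C5 and C8 and the hydrogens H1 and H8; at them H8-C8 breaks, C1-H1 breaks, H8-H1 forms, C8-C3 rises to a double bond, C5-C1 rises to a double bond, and C3-C5 drops to a single bond. Signs aside, the named atoms bear 0.29 e less charge at the transition state than at the reactant end of the path. In every 100 steps computed alike whose named atoms bear over 0.10 e less charge, signs aside, at the transition state, acetonitrile in the conductor-like model lowers the barrier in 31, raises it in 34 and leaves it about the same in 35: this step belongs to the 35 with about the same barrier; in SMD acetonitrile leaves this step's barrier about the same.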